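I start from the drawing: `COC[CH2:7][S:2][S@:5](C(C)(C)C)=[O:6]>>COC[CH:7]=[S:2].CC(C)(C)[S:5][OH:6]`.

The step drawn here, read from left to right, is a syn elimination of a thiosulfinate over five centres, giving a thiocarbonyl compound and a sulfenic acid.

The forecaster pictured O6 reaching back over the short sulfur-sulfur linkage toward H7 on C7. I check that against the atoms. H7 sits on C7, C7 on S2, S2 on S5, and O6 on S5. Counting along that path gives a ring of five atoms. The new bond is H7-O6. H7-C7 and S2-S5 break. C7-S2 rises to a double bond, and S5-O6 drops to a single bond. C7 also carries the methoxymethyl group, and S5 carries the tert-butyl group.

Now the forecaster's reasoning on the height of the barrier. The forecaster reasoned that the methoxymethyl group would give the hydrogen transfer no special help. The forecaster judged the sulfur-sulfur bond weak and long beside the carbon-sulfur bond that breaks in a sulfoxide elimination. It argued that this partner should leave more easily. That should put the barrier somewhat below the sulfoxide case. The forecaster concluded with one figure for the barrier.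

Then the forecaster turned to the geometry. The hydrogen should stand roughly midway between carbon and oxygen, with the carbon-hydrogen bond stretched. The soft sulfur-sulfur bond should lengthen beyond its resting value. The forecaster reasoned that both bond changes would be partway along and that the pi bond would be only beginning to form. It concluded that the transition state would be central.

I have the questions, so I go to the calculation, and I take geometry first. I begin at the carbon that loses its hydrogen. The path starts with an H7-C7 distance of 1.10 Å at the reactant end of the path. The transition state then has an H7-C7 distance of 1.42 Å at the transition state. The forecast of 1.35 Å for H7-C7 was 0.07 Å too short, which counts as a hit.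

The sulfur-sulfur bond is my second stop. The path opens with an S2-S5 distance of 2.25 Å at the reactant end of the path. The transition state then has an S2-S5 distance of 2.59 Å at the transition state. The forecast of 2.60 Å for S2-S5 was 0.01 Å too long, which counts as a hit.

I finish the distances on the oxygen side, where I take an H7-O6 distance of 1.19 Å and then an H7-O6 distance of 0.98 Å at the product end of the path.

What moves at the saddle point? The calculation shows a single imaginary frequency of 1234i cm-1. Of the stretching of the three forming and breaking bonds in the imaginary mode, H7-C7 makes up 53%, and of the stretching of the three forming and breaking bonds in the imaginary mode, H7-O6 makes up 47%. Of the stretching of the three forming and breaking bonds in the imaginary mode, S2-S5 makes up 0%.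

Distances alone leave me without a common scale, so I switch to bond orders: charges are IAO charges and bond orders are Wiberg bond orders in the IAO basis, at B3LYP-D3(BJ)/def2-SVP. The two bonds to the moving hydrogen come out as a bond order of 0.40 for H7-C7 at the transition state and a bond order of 0.49 for H7-O6. The bond order of H7-C7 at the transition state, 0.40, and that of S2-S5, 0.41, are about the same. The two remaining bonds carry a bond order of 1.38 for C7-S2 at the transition state and a bond order of 1.08 for S5-O6.

I want the same thing as progress. H7-C7 has covered 60% of the way to its product bond order. H7-O6 has covered 58% of the way to its product bond order. At the transition state, H7-C7 and H7-O6 are about equally far along, and along the path H7-C7 and H7-O6 change together. S2-S5 has covered 51% of the way to its product bond order at the transition state. On average the three forming and breaking bonds stand at 56% of their change in bond order. The blind forecast that the transition state would be central holds: the saddle point is central. The path runs in one stage.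

Next come the charges, each atom at both points. For the oxygen I set O6 with a charge of -0.80 e at the reactant end of the path beside O6 with a charge of -0.64 e at the transition state. For the sulfur that bears it I set S5 with a charge of 0.90 e at the reactant end of the path beside S5 with a charge of 0.62 e at the transition state. For the moving hydrogen I set H7 with a charge of 0.15 e at the reactant end of the path beside H7 with a charge of 0.24 e at the transition state.

Only the energies remain. Unless something else is named, an energy here is a free energy (low modes after Grimme, 1 atm) at ωB97M-V/def2-TZVP on geometries from B3LYP-D3(BJ)/def2-SVP in the gas phase and a barrier is counted from the minimum at the reactant end of the path. For the whole step the calculation has a 17.2 kcal/mol reaction energy at ωB97M-V/def2-TZVP//B3LYP-D3(BJ)/def2-SVP in the gas phase, in free energy (low modes after Grimme, 1 atm), between the minima at the two ends of the path. For the climb itself I take a barrier of 25.0 kcal/mol at ωB97M-V/def2-TZVP//B3LYP-D3(BJ)/def2-SVP in the gas phase, in free energy (low modes after Grimme, 1 atm), above the minimum at the reactant end of the path. The blind forecast of 28.0 kcal/mol for the barrier in free energy (low modes after Grimme, 1 atm) above the minimum at the reactant end of the path at ωB97M-V/def2-TZVP//B3LYP-D3(BJ)/def2-SVP in the gas phase was 3.0 kcal/mol too high.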